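`CCOC(=O)[C:9]1=[CH:6][CH2:1][C:7](=[O:8])[C@@H:2]1C>>CCOC(=O)/[C:9]([CH:6]=[CH2:1])=[CH:2]\C.[C-:7]#[O+:8]`

`CC[C:9]1=[CH:6][CH2:1][C:7](=[O:8])[C@@H:2]1C>>CC/[C:9]([CH:6]=[CH2:1])=[CH:2]\C.[C-:7]#[O+:8]`

Taken from left to right as drawn, the one reaction is a cheletropic loss of carbon monoxide from a cyclic ketone to a diene and so is the other.

The single change between the two structures is the group on C9: an ethoxycarbonyl group in the ethoxycarbonyl member, an ethyl group in the ethyl member. The left-hand side of each reaction is one molecule, a ketone with a five-membered ring that holds one carbon-carbon double bond. The right-hand side of each is two molecules, an open-chain diene and carbon monoxide. The bond changes are the same in both members. C1-C7 and C2-C7 break, so the ring is gone and C7 and O8 stand apart as carbon monoxide. C7-O8 is drawn double on the left and triple on the right. C1-C6 rises to a double bond, C9-C2 rises to a double bond, and C6-C9 drops to a single bond. The diene chain runs through C1, C6, C9 and C2, in that order. The changed group stands on C9 on both sides, and C9 is itself an atom whose bonds change, in C6-C9 and C9-C2. On the left, C9 lies next to C2 and two bonds from C7. On the right, the group sits on an inner carbon of the diene, and the carbon monoxide is the same molecule in both members.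

One definition serves both members: right-hand side less left-hand side, taken between the separate, relaxed molecules of the two sides; the structures of reactants and products were optimised once, at B3LYP-D3(BJ)/def2-SVP, and their harmonic frequencies come from that level too; the reaction energies compared come from the single level B3LYP-D3(BJ)/def2-SVP, for the gas phase; lower means more negative or less positive, and a lower member is named only where the two differ by more than 1.0 kcal/mol; the conditions behind a free energy are an ideal gas at 1 atm for each molecule, and 298.15 K; two product molecules have more free motion than the one reactant had, and only the free energy counts that gain of entropy.

The ethoxycarbonyl member's reaction energy in electronic energy amounts to 32.7 kcal/mol, the ethyl member's to 30.0 kcal/mol; the two differ by 2.7 kcal/mol, with the ethyl member the lower.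

Taken in free energy, the reaction energy is 17.5 kcal/mol in the ethoxycarbonyl member's case and 14.8 kcal/mol in the ethyl member's; the two differ by 2.7 kcal/mol, with the ethyl member the lower.

The difference, the ethyl member's reaction energy less the ethoxycarbonyl member's, is itself a reaction energy: that of a formal exchange, the ethyl member's reaction run forwards and the ethoxycarbonyl member's run backwards.

The step from electronic energy to free energy changes the reaction energy of the ethoxycarbonyl member by -15.2 kcal/mol and that of the ethyl member by -15.2 kcal/mol; the difference is -2.7 kcal/mol both times: unchanged to the tenth.

In this class, where 320 pairs of 264 reactions are counted, by size, reaction energies shift by 14.8 kcal/mol in the median and differences change by 0.3 kcal/mol; eight in ten differences change by no more than 0.7 kcal/mol; of 192 pairs with a lower member in electronic energy, that member is still the lower in free energy in 163, the other one in none, and the call is too close in 29; that count includes this pair.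

For one more pair from the class, the difference in electronic energy is kept as the estimate in free energy, with 0.7 kcal/mol either way covering eight cases out of ten; the lower member stays the lower in 163 of 192 pairs that can be ranked; for a single reaction energy the median shift is 14.8 kcal/mol, two times the difference's 0.3 kcal/mol or more; the counts compare one setting with the other and give no verdict on the harmonic treatment.

In this pair the difference is the same to the tenth at both settings, within the rule's 0.7 kcal/mol; the ranking is the same both times: the ethyl member lies lower in electronic energy and in free energy.

How often such an estimate holds was counted on some computed cases of the class; for further cases it may hold less often.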